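`C[C:9]#[N+:5][O-:1].CC[C:7](C)=[S:2]`

Two bonds have to be made, C9-S2 and O1-C7, and the drawing is where a sceptic starts: `C[C:9]#[N+:5][O-:1].CC[C:7](C)=[S:2]>>CC[C@@:7]1(C)[O:1][N:5]=[C:9](C)[S:2]1`. As drawn, from left to right, this step is a 1,3-dipolar cycloaddition of a nitrile oxide to a thiocarbonyl group. Check the left partner atom by atom. C9 carries a methyl group and stands triple-bonded to N5; N5 bears the formal positive charge and O1 the formal negative one. Now the right partner. C7 carries a methyl group and an ethyl group, and S2 is joined to it by a double bond. Read the product round its ring: C7, O1, N5, C9, S2 and back to C7, five atoms. The product shows neither formal charge. S2-C7 drops to a single bond. C9-N5 is drawn triple on the left and double on the right. N5-O1 is drawn single on both sides. No bond is drawn as lost outright: every neighbour an atom has on the left it still has on the right.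

The structures give no more than that. Numbers need terms. For the energies, what follows is electronic energy at B3LYP-D3(BJ)/def2-SVP in the gas phase wherever nothing else is named, with each barrier counted from the complex of the two partners. For the bonds, by bond order is meant the Wiberg bond order in the IAO basis, by charge the IAO charge.

The atoms under suspicion are C9 and S2, and C7 and O1. Where on the path does the transition state lie? The transition state comes at 34% of the stretch of the path in which the bonds change. How far have the bond changes come there? Judged by how far the bond changes have come at the transition state, 24% on average (under 40% early, over 60% late), the transition state is early; the per cent of the stretch says where it lies on the way, which is another measure. Look at C9-S2 and O1-C7 at that point: what lengths and bond orders do they show? At 34% of the stretch of the path in which the bonds change the electronic energy at B3LYP-D3(BJ)/def2-SVP in the gas phase is 8.7 kcal/mol above the complex of the two partners, with C9-S2 at 2.49 Å (bond order 0.25), O1-C7 at 2.29 Å (0.22).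

How high is the barrier, and what does a second level make of it? The climb to the saddle point comes out as an 8.7 kcal/mol barrier in electronic energy above the complex of the two partners at B3LYP-D3(BJ)/def2-SVP in the gas phase. Right beside it stands a 9.8 kcal/mol barrier in electronic energy above the complex of the two partners at ωB97M-V/def2-TZVP//B3LYP-D3(BJ)/def2-SVP in the gas phase.

Now C9-S2 and O1-C7 once more: what lengths and bond orders do they reach near the close of that stretch? At 99% of the stretch of the path in which the bonds change the electronic energy at B3LYP-D3(BJ)/def2-SVP in the gas phase is 28.2 kcal/mol below the complex of the two partners, with C9-S2 at 1.85 Å (bond order 0.99), O1-C7 at 1.52 Å (0.87). At 99% of that stretch the path is not yet at its end: the energy there lies 4.1 kcal/mol above the minimum at the product end of the path. The calculation gives a reaction energy in electronic energy between the minima at the two ends of the path at B3LYP-D3(BJ)/def2-SVP in the gas phase that comes to -32.3 kcal/mol. For steps of this kind the more reliable ωB97M-V/def2-TZVP puts the reaction energy about 10 kcal/mol lower than B3LYP-D3(BJ)/def2-SVP does, which would make it about -42 kcal/mol for this step.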